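`CC(=O)c1ccc([C:9]#[N+:8][CH-:3]/[CH:6]=[N:7]/C)cc1`

The bond to make is C9-N7 in `CC(=O)c1ccc([C:9]#[N+:8][CH-:3]/[CH:6]=[N:7]/C)cc1>>CC(=O)c1ccc(-[c:9]2[n:7](C)[cH:6][cH:3][n:8]2)cc1`, and nothing has to break. The step drawn here, read from left to right, is a ring closure of a C-imidoyl nitrile ylide to an imidazole. Reading the left side, C9 carries the aryl ring, with its acetyl group across that ring, and C9 is triply bonded to N8. N8 bears the formal plus charge and is joined to C3, which bears the formal minus charge. C3 is joined to C6, and C6 is double-bonded to N7, which carries the methyl group. C9 and N7 stand at the two ends of this chain, so joining them closes a ring. The product has a five-membered ring. C3-C6, C9-N8 and C6-N7 are also drawn differently on the right.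

That leaves several open questions. How close have C9 and N7 come at the saddle point? How far have the neighbouring bonds moved by then? Has N7 passed charge to C9 on the way there? How high is the climb, and where does the step end?

The optimised saddle point has C9-N7 at 2.64 Å at the transition state, next to C9-N7 at 1.38 Å at the product end of the path. The charges are IAO charges and the bond orders are of Wiberg's kind, in the IAO basis, at B3LYP-D3(BJ)/def2-SVP. C9-N7 has made 8% of its change in bond order at the transition state. The neighbouring bonds in that structure show C3-C6 with a bond order of 1.20, C9-N8 with a bond order of 2.16 and C6-N7 with a bond order of 1.72. The transition state is early.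

Now for the charge. The nitrogen end of the new bond carries -0.33 e on N7 at the reactant end of the path and -0.33 e on N7 at the transition state. The carbon end carries 0.16 e on C9 at the reactant end of the path and 0.19 e on C9 at the transition state.

That leaves the energy. What follows is electronic energy at ωB97M-V/def2-TZVP on geometries from B3LYP-D3(BJ)/def2-SVP in the gas phase, with each barrier counted from the minimum at the reactant end of the path, wherever nothing else is named. The calculation gives a barrier of 0.8 kcal/mol above the minimum at the reactant end of the path, in electronic energy at ωB97M-V/def2-TZVP//B3LYP-D3(BJ)/def2-SVP in the gas phase. The step ends with a reaction energy of -67.7 kcal/mol between the minima at the two ends of the path, in electronic energy at ωB97M-V/def2-TZVP//B3LYP-D3(BJ)/def2-SVP in the gas phase.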